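I look at the first structure before I touch anything. It is `[H]/[O+]=[C-]/C=C(/C)N`, and with labels it reads `[H]/[O+]=[C-:4]/[CH:2]=[C:8](\[NH2:3])[CH3:9]`. An oxygen carries a hydrogen and a formal positive charge. It is drawn with a double bond to C4, and C4 has a formal negative charge. C4 is bonded to C2. C2 carries H2 and is drawn with a double bond to C8. C8 bears two groups: the amino group with N3 and the methyl group with C9. The molecule has no ring. It is an open chain: oxygen, three carbons, then the two groups on the third carbon.

The labels are carried from one step into the next, so that an atom has one label throughout. Where a molecule has several like atoms, which of them gets the label is our convention, no finding. From the first structure to the last, by the labels: C8-H2 and C9-C2 are there at the end and were not at the start; C2-H2 and C8-C9 were there at the start and are not at the end.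

What do I need to find out? Which bond changes belong to which step? What molecule stands between the two steps? How high is each barrier, and how far has each changing bond come at its saddle point?

I take the first step. In step 1 C8-H2 forms and C2-H2 breaks. I commit to that reading: H2 sits on C2 in the reactant and on C8, the neighbour of C2, in the product. That gives `CC(N)C#CO`, with labels `O[C:4]#[C:2][CH:8]([NH2:3])[CH3:9]`. I read it off atom by atom. C8 has four single bonds here: to the former H2, to N3, to C9 and to C2. C8-C2 drops to a single bond. C4 and C2 are drawn with a triple bond. The oxygen is a plain hydroxy group on C4, and the formal charges are gone. The amino group and the methyl group stand on C8 on both sides of this step.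

How high is the saddle point between these two pictures? An energy needs its conventions.

The energies are electronic energies, without zero-point or thermal corrections; the level is B3LYP-D3/TZVP, the medium the gas phase; a barrier counts from the molecule before its step, optimised on its own. The energies are the RGD1 data set's own, at B3LYP-D3/TZVP; the set tied each saddle point to its reaction by a trained classifier and reports no path followed from any of them at a DFT level; bond orders and charges are ours, at B3LYP-D3(BJ)/def2-SVP on its geometries. The data set lists step 1 in the opposite direction: there the side told here as the reactant is listed as the product, and the barrier told here is counted from the data set's own energies of the saddle point and of that side.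

For this step the computed result is a barrier of 52.3 kcal/mol for step 1. Between its two sides there is a reaction energy of 2.3 kcal/mol for step 1.

What does the saddle point look like? C2, H2 and C8 form a three-membered ring there. The two distances to the hydrogen are 1.31 Å for C2-H2 and 1.43 Å for C8-H2 at the saddle point of step 1. For the bonding I need one definition: the bond orders are of Wiberg's kind, in the IAO basis and the charges are IAO charges, at B3LYP-D3(BJ)/def2-SVP on the data set's geometries. How much bond does H2 have to each carbon? The calculation finds a bond order of 0.42 for C2-H2 at the saddle point of step 1 and a bond order of 0.41 for C8-H2. And the carbon skeleton? It has a bond order of 2.04 for C4-C2 and a bond order of 1.17 for C8-C2. The bond to nitrogen lies outside the ring and shows a bond order of 1.19 for C8-N3.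

Now the second step. Its reactant is the molecule just drawn. In step 2 C9-C2 forms and C8-C9 breaks. C9 is the methyl carbon. In the reactant it sits on C8; in the product it sits on C2, the neighbour. That gives `[H]/[O+]=[C-]\C(C)=C/N`, with labels `[H]/[O+]=[C-:4]\[C:2]([CH3:9])=[CH:8]/[NH2:3]`. I read this one off too. C2 bears the methyl group and has no hydrogen. C8 carries the former H2 and N3. C8-C2 rises to a double bond. C4-C2 drops to a single bond. The oxygen is drawn positive, with a double bond to C4, and C4 is drawn negative.

How high is this one? The climb comes out as a barrier of 60.9 kcal/mol for step 2. The opposite direction has a reverse barrier of 57.8 kcal/mol for step 2. The two sides are separated by a reaction energy of 3.1 kcal/mol for step 2.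

I turn to the picture at the saddle point. C2, C9 and C8 form a three-membered ring. The two distances to the methyl carbon are 1.93 Å for C9-C2 and 2.03 Å for C8-C9 at the saddle point of step 2. What bond does C9 have to each neighbour? I find a bond order of 0.42 for C9-C2 and a bond order of 0.43 for C8-C9. The skeleton has a bond order of 2.04 for C4-C2 and a bond order of 1.19 for C8-C2. The bond to nitrogen shows a bond order of 1.27 for C8-N3.

I have reached the last side. What can I say of this road as a whole?

We have joined these steps, which the data set holds as separate entries: one entry's product is the next entry's reactant, and its energies in the two entries agree within 0.05 kcal/mol. The numbers do not say that a molecule would take this road.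

On the common scale I mark the saddle point of step 1 lying 52.3 kcal/mol above the starting molecule.

The first group of statements is about the heights to be overcome. The largest barrier is step 2's, 60.9 kcal/mol; the largest rise, 63.2 kcal/mol, runs from the starting molecule to step 2's saddle point; both end at that saddle point: judged by electronic energy, no step of this chain is called the slowest. The largest rise from a point of this chain to a later saddle point is 63.2 kcal/mol, from the starting molecule to the saddle point of step 2. At the middle molecule I look both ways: the way on from the product of step 1, 60.9 kcal/mol to get over step 2's saddle point, is higher than the way back, 50.0 kcal/mol to get over step 1's.

The second group is about where the points of this chain lie. This chain ends 5.4 kcal/mol above the starting molecule. At the top: the highest point of this chain is the saddle point of step 2, 63.2 kcal/mol above the starting molecule. And the bookkeeping for that point: the saddle point of step 2 lies 63.2 kcal/mol above the starting molecule: the product of step 1 lies 2.3 kcal/mol above the starting molecule, and step 2's barrier of 60.9 kcal/mol comes on top of that.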